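A methoxy group sits on a carbon next to a carbon-carbon double bond, and the other end of that double bond carries an amino group: `C[O:7][CH:4](C)/[C:6](C)=[C:5](/C)N>>C[O:7][C:5](C)(N)/[C:6](C)=[CH:4]/C`.

A carbon-oxygen bond forms, a carbon-oxygen bond breaks, a carbon-carbon single bond becomes a double bond and a carbon-carbon double bond becomes a single bond: this pattern the step shares with the other members of its class, steps that start from one molecule, all from two public data sets, all recomputed alike. The sorting looks at the changing bonds and at which of them share an atom, at nothing beyond in the molecule; the members hold up to 10 non-hydrogen atoms.

What is the starting molecule? It is an open-chain compound built on three linked carbons, C4, C6 and C5, each of which bears a methyl group. C4 also bears one hydrogen and O7, the oxygen of the methoxy group. C6 is joined to C5 by the double bond, and C5 also bears the amino group.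

Which bonds change between these atoms? The methoxy group moves from one end of the three-carbon unit to the other: C4-O7 breaks and C5-O7 forms. C6-C5 drops to a single bond, and C4-C6 rises to a double bond. At the saddle point the reacting atoms C4, C6, C5 and O7 form a ring of four atoms.

What does each end carbon bear in the product? C5 carries the methoxy oxygen, the amino group and its methyl group on one saturated carbon. C4 keeps its hydrogen and its methyl group at the end of the new double bond.

Barriers from the minimum at the reactant end of the path, in electronic energy, in the gas phase, on geometries optimised at B3LYP-D3(BJ)/def2-SVP.

From M06-2X/def2-TZVP to ωB97M-V/def2-TZVP this step's barrier goes from 59.4 kcal/mol to 55.5 kcal/mol: by -3.9 kcal/mol. The class's own record, 302 steps computed alike: a median move of -3.6 kcal/mol, eight of ten from -4.7 kcal/mol to -2.9 kcal/mol: this step lies inside that span. Take the barrier at M06-2X/def2-TZVP of a next step computed alike and add the median of its class; the barrier at ωB97M-V/def2-TZVP should lie within 1.1 kcal/mol of that: the sum lay that near in eight of ten or more of the steps counted. For this step the sum of 59.4 kcal/mol and the median is 55.8 kcal/mol; the barrier at ωB97M-V/def2-TZVP is 55.5 kcal/mol, 0.3 kcal/mol away, within the allowance; without the median the distance is 3.9 kcal/mol. This step is one of the 302 steps counted.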